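Bonds to make and break in `C[B:6](C)[C@@H:2]1[CH:8]=[CH:3][CH:1]=[C:5]1c1cccc(Cl)c1>>C[B:6](C)[C@:5]1(c2cccc(Cl)c2)[CH:2]=[CH:8][CH:3]=[CH:1]1`: B6-C5 has to form and B6-C2 has to break.

As drawn, from left to right, this step is a [1,5]-sigmatropic shift of a boryl group around a cyclopentadiene ring.

The reactant is a cyclopentadiene, a five-membered carbon ring with two double bonds. Going round the ring, the atoms run C2, C8, C3, C1, C5 and back to C2. C2 is the one saturated ring carbon and a stereocentre as drawn. It carries a hydrogen and the boron B6, and B6 carries two methyl groups, which makes it a three-coordinate boron. The drawn double bonds are C3-C8 and C1-C5. C8, C3 and C1 each carry one hydrogen. C5 carries no hydrogen; its substituent is a meta-chlorophenyl group, the chlorine standing on that benzene ring. C2 and C5 are direct neighbours in the five-membered ring, so the boron ends up one ring position along, on the carbon that bears the aryl group.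

The boron's change of carbon comes with a reshuffling of the ring's double bonds. C5-C1 drops to a single bond and C3-C8 drops to a single bond. C2-C8 rises to a double bond and C1-C3 rises to a double bond. The methyl groups on boron and the bonds inside the aryl ring stay as drawn.

What is new in the product is the quaternary ring carbon C5, which bears B6 and the meta-chlorophenyl group, along with the double bonds C2-C8 and C1-C3. C2 keeps its hydrogen.

The geometries come from B3LYP-D3(BJ)/def2-SVP; the barriers, electronic energies in the gas phase, count from the reactant at its lowest located minimum.

9.7 kcal/mol at B3LYP-D3(BJ)/def2-SVP, 10.4 kcal/mol at B3LYP-D3(BJ)/def2-TZVP: this step's barrier moves by +0.7 kcal/mol between the two.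

The class's own record, 44 steps computed alike: a median move of +0.7 kcal/mol, eight of ten from +0.3 kcal/mol to +0.8 kcal/mol: this step lies inside that span.

In eight of ten or more of these steps the class's median, added to the barrier at B3LYP-D3(BJ)/def2-SVP, gave the barrier at B3LYP-D3(BJ)/def2-TZVP to within 0.4 kcal/mol: on a next step of the class computed alike allow for that much.

On this step itself 9.7 kcal/mol with the median added gives 10.4 kcal/mol, 0.0 kcal/mol from the 10.4 kcal/mol at B3LYP-D3(BJ)/def2-TZVP: within that allowance; taken as it is, the barrier at B3LYP-D3(BJ)/def2-SVP misses that at B3LYP-D3(BJ)/def2-TZVP by 0.7 kcal/mol; this step is one of the 44 steps counted.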